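Let us start at the reactant end of the path, where every bond still stands as drawn. You have `C/[CH:2]=[C:5](\N)[CH:1]=[CH2:3]`, a chain of four labelled carbons. Read it with me: C2 carries a methyl group and is doubly bonded to C5; C5 carries the amino group and is singly bonded to C1; C1 is doubly bonded to the methylene end C3. The product is `C[C@H:2]1[CH2:3][CH:1]=[C:5]1N`. What has happened between the two drawings? The two ends of the chain are now joined, and a four-membered carbon ring stands where the open chain was.

Go through the bonds one by one. C2-C3 forms; this is the only new bond. C5-C2 drops to a single bond. C5-C1 rises to a double bond. C1-C3 drops to a single bond. No bond breaks outright. At the saddle point the reacting atoms C2, C5, C1 and C3 form a ring of four atoms.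

What do you still have to find out? How close do C2 and C3 stand at different places on the way, and how much of a bond is there between them? Where on the way does the transition state lie? How high is the climb? Does the path pause anywhere?

Two conventions are needed for that. For the bonding, bond orders are Wiberg bond orders in the IAO basis. For the energies, barriers are counted from the minimum at the reactant end of the path; unless something else is named they are given in electronic energy, in the gas phase, at B3LYP-D3(BJ)/def2-SVP.

Now walk along the path and keep your eye on the gap between C2 and C3, the two carbons that have to meet. In the calculation, 25% into the stretch of the path in which the bonds change, the electronic energy at B3LYP-D3(BJ)/def2-SVP in the gas phase stands at 29.4 kcal/mol above the minimum at the reactant end of the path; C2-C3 is 2.41 Å long (bond order 0.22).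

Where is the top? According to the computed path, the transition state lies at 57% of the stretch of the path in which the bonds change. And how does that place look in terms of the bond changes? Here judged by how far the bond changes have come, the transition state is central. For the new bond by itself, C2-C3 is half changed at 52% of the stretch of the path in which the bonds change.

How high is the top, then? The ring closure has a barrier in electronic energy above the minimum at the reactant end of the path at B3LYP-D3(BJ)/def2-SVP in the gas phase that comes to 40.4 kcal/mol. A single-point energy on the same geometries yields a barrier in electronic energy above the minimum at the reactant end of the path at ωB97M-V/def2-TZVP//B3LYP-D3(BJ)/def2-SVP in the gas phase that comes to 41.2 kcal/mol.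

Is there a resting place anywhere between the open chain and the ring? On this point the path has a single stage.

Now cross over to the product side and look once again at the same pair of carbons, close to the end of the stretch. How long is the contact there, and what does the energy stand at? On the computed path, 94% into the stretch of the path in which the bonds change, the electronic energy at B3LYP-D3(BJ)/def2-SVP in the gas phase stands at 25.1 kcal/mol above the minimum at the reactant end of the path; C2-C3 is 1.81 Å long (bond order 0.91).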